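`[CH2:2]=[N+:9]=[N-:7].C[C:3]#[C:4]c1cccc(C(F)(F)F)c1`

What does exchanging the benzyl group on C4 for a 3-(trifluoromethyl)phenyl group do to the barrier and the transition state of the cycloaddition of diazomethane to an alkyne?

The alkyne `C[C:3]#[C:4]c1cccc(C(F)(F)F)c1` has a methyl group on C3 and a 3-(trifluoromethyl)phenyl ring bonded directly to C4. The alkyne `C[C:3]#[C:4]Cc1ccccc1` has the same methyl group on C3, and on C4 a methylene carbon that links to a phenyl ring. Each adds to diazomethane, `[CH2:2]=[N+:9]=[N-:7]`, and the 3-(trifluoromethyl)phenyl member is drawn as `[CH2:2]=[N+:9]=[N-:7].C[C:3]#[C:4]c1cccc(C(F)(F)F)c1>>C[C:3]1=[C:4](c2cccc(C(F)(F)F)c2)[CH2:2][N:9]=[N:7]1`. In both members C2-C4 forms and N7-C3 forms in the same step, closing a ring of five atoms. The group that varies sits on C4, an atom that gains a bond.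

The forecaster reasoned that diazomethane would act as a nucleophile through C2. It expected the barrier to depend mainly on how low the empty orbital of the alkyne would lie. The forecaster thought that an aryl ring conjugated with the triple bond would lower that orbital. The trifluoromethyl group should pull it down a little further by induction. The forecaster judged that the benzyl member would behave like a simple dialkyl alkyne, with its ring insulated from the triple bond. It expected the 3-(trifluoromethyl)phenyl member to have the lower barrier by a clear gap.

The setting, unless another is named: electronic energy, ωB97M-V/def2-TZVP//B3LYP-D3(BJ)/def2-SVP, the gas phase, with a barrier measured from the complex of the two partners. Turning to the two barriers: the blind forecast that the 3-(trifluoromethyl)phenyl member would have the lower barrier holds: the barrier in electronic energy above the complex of the two partners at ωB97M-V/def2-TZVP//B3LYP-D3(BJ)/def2-SVP in the gas phase for the 3-(trifluoromethyl)phenyl member, 22.0 kcal/mol, is lower than that for the benzyl member, 23.1 kcal/mol. The blind forecast of 4.0 kcal/mol for the gap by which the 3-(trifluoromethyl)phenyl member would lie below the other, both barriers taken in electronic energy above the complex of the two partners at ωB97M-V/def2-TZVP//B3LYP-D3(BJ)/def2-SVP in the gas phase, came out 2.9 kcal/mol too large. Taking the exchange on C4 as the one change made, the barrier in electronic energy above the complex of the two partners at ωB97M-V/def2-TZVP//B3LYP-D3(BJ)/def2-SVP in the gas phase of the 3-(trifluoromethyl)phenyl member lies 1.1 kcal/mol below that of the benzyl member.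

The group stands on C4. The next bond to ask about is C2-C4, and its partner in the ring closure is N7-C3. The 3-(trifluoromethyl)phenyl member shows 2.26 Å for C2-C4 and 2.30 Å for N7-C3 at the transition state of the 3-(trifluoromethyl)phenyl member. The benzyl member shows 2.24 Å for C2-C4 and 2.35 Å for N7-C3 at the transition state of the benzyl member. Bond orders are Wiberg bond orders in the IAO basis, at B3LYP-D3(BJ)/def2-SVP. The two members are about the same in the C2-C4 distance, the mean share of their change in bond order that the two forming bonds have made and the synchronicity, all at the transition state. At the carbon that bears the methyl group, N7-C3 at the transition state of the 3-(trifluoromethyl)phenyl member, 2.30 Å, is shorter than that bond at the transition state of the benzyl member, 2.35 Å. On the position along the path, the transition state is early in both members.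

Now the far end of the step, the ring as drawn in the products. There, the reaction energy in electronic energy between the minima at the two ends of the path at ωB97M-V/def2-TZVP//B3LYP-D3(BJ)/def2-SVP in the gas phase for the benzyl member, -52.1 kcal/mol, and that for the 3-(trifluoromethyl)phenyl member, -51.9 kcal/mol, are about the same.

The geometry's own level remains to be seen. The benzyl member has a 21.1 kcal/mol barrier in electronic energy above the complex of the two partners at B3LYP-D3(BJ)/def2-SVP in the gas phase for the benzyl member. The 3-(trifluoromethyl)phenyl member has a 20.9 kcal/mol barrier in electronic energy above the complex of the two partners at B3LYP-D3(BJ)/def2-SVP in the gas phase for the 3-(trifluoromethyl)phenyl member.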